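A: Begin with what the forecaster could see. It had the two drawn structures, `CN1C[CH:5]2[C:4](O)=[N:8][C:7]21C` and `CC1=NC(O)=CCN1C`, the list of bonds that change, the method and the medium. It saw no energy, no length and no bond order from the calculation.

B: And what do the drawings alone say?

A: Two four-membered rings share C7-C5, and that bond breaks. In the same step C4-C5 rises to a double bond, C4-N8 drops to a single bond and C7-N8 rises to a double bond. What remains is a single six-membered ring. The four reacting atoms C5, C4, N8 and C7 form a ring of four.

B: How did the forecast get from there to a barrier?

A: The forecaster reasoned that the fused frame would forbid the usual twisting motion of such an opening, so that the cost would have to be paid without orbital help. It thought the ring nitrogen next to C7 could steady positive character growing there. It expected density pushed onto C5 to spread through C4 toward N8 and the oxygen, but it was mistaken about the oxygen, since conjugation can carry that density only to N8. The forecaster concluded that this push and pull should polarize the transition state and should keep the barrier moderate.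

B: And the geometry?

A: The forecaster argued that opening two small rings to a conjugated product should release much energy. It expected a stretched yet still connected bond between the two carbons, and a saddle point that would be central.

B: Then the calculation. Start with the bond itself.

A: The calculation gives C7-C5 measuring 1.56 Å at the reactant end of the path, and then C7-C5 measuring 2.07 Å at the transition state.

B: How far has the bonding changed there?

A: A convention before that: bond orders are Wiberg bond orders in the IAO basis and charges are IAO charges, at B3LYP-D3(BJ)/def2-SVP. The saddle point shows a C7-C5 bond order of 0.48 at the transition state, and C7-C5 has made 52% of its change in bond order.

B: And the polarization?

A: The calculation puts -0.19 e on C5 at the reactant end of the path and 0.26 e on C7. At the saddle point it finds -0.37 e on C5 at the transition state and 0.34 e on C7. As for the course of the path, along the path the bonds change in one stage.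

B: Now the energies. On what footing?

A: Unless something else is named, an energy here is an electronic energy at M06-2X/def2-TZVP on geometries from B3LYP-D3(BJ)/def2-SVP in the gas phase, and a barrier is counted from the minimum at the reactant end of the path. For the opening the calculation gives a barrier of 21.2 kcal/mol in electronic energy above the minimum at the reactant end of the path at M06-2X/def2-TZVP//B3LYP-D3(BJ)/def2-SVP in the gas phase. Across the whole step it gives a reaction energy of -39.2 kcal/mol in electronic energy between the minima at the two ends of the path at M06-2X/def2-TZVP//B3LYP-D3(BJ)/def2-SVP in the gas phase.

B: Go through the items one at a time.

A: On the barrier: the blind forecast of 24.0 kcal/mol for the barrier in electronic energy above the minimum at the reactant end of the path at M06-2X/def2-TZVP//B3LYP-D3(BJ)/def2-SVP in the gas phase came out 2.8 kcal/mol too high.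

B: On the length of the breaking bond?

A: The blind forecast of 2.10 Å for C7-C5 at the transition state came out 0.03 Å too long, which counts as a hit.

B: And the position of the saddle point?

A: The blind forecast that the transition state would be central holds: the saddle point is central.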